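Let us start with what is drawn on the board. One partner, `Br[C:3]#[N+:7][O-:6]`, is a linear chain of three reacting atoms: C3 carries the bromine, N7 sits in the middle with a formal positive charge, and O6 ends the chain with a formal negative charge. The other partner, `CO/[CH:8]=[CH:9]/[N+](=O)[O-]`, is an alkene with a methoxy group on C8 and a nitro group on C9, on opposite sides of the double bond. In the product `CO[C@@H:8]1[O:6][N:7]=[C:3](Br)[C@H:9]1[N+](=O)[O-]` a ring has closed. C3-C9 forms and O6-C8 forms, in the same step. C3-N7 drops to a double bond, and C9-C8 drops to a single bond. At the saddle point the reacting atoms form a ring of five atoms.

What would one say from the structures alone? The forecaster reasoned that the methoxy group pushes and the nitro group pulls, so that the filled orbital of the alkene should lean toward C9 and the empty one toward C8. It reasoned that the chain's oxygen end and carbon end pair with these two carbons in the way the leading orbital interaction asks for, which should keep the climb small. The forecaster thought that the bromine would help as well. For the reaction energy, the forecaster argued that two new sigma bonds bought with two weak pi bonds should release a great deal, and it expected the conjugation given up in the alkene to trim that release somewhat.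

Now we need a convention: energies are given in electronic energy at ωB97M-V/def2-TZVP//B3LYP-D3(BJ)/def2-SVP in the gas phase, unless something else is named, and a barrier is counted from the separated molecules. For this saddle point we get a 9.6 kcal/mol barrier in electronic energy above the separated molecules at ωB97M-V/def2-TZVP//B3LYP-D3(BJ)/def2-SVP in the gas phase. On the height of the climb, the blind forecast of 10.0 kcal/mol for the barrier in electronic energy above the separated molecules at ωB97M-V/def2-TZVP//B3LYP-D3(BJ)/def2-SVP in the gas phase came out 0.4 kcal/mol too high, which counts as a hit. The blind forecast of -43.0 kcal/mol for the reaction energy in electronic energy between the separate, relaxed molecules of the two sides at ωB97M-V/def2-TZVP//B3LYP-D3(BJ)/def2-SVP in the gas phase came out 10.7 kcal/mol too high.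

Next we walk through the kinds of energy. With the vibrational ground level included, going from electronic energy to electronic energy with zero-point energy at B3LYP-D3(BJ)/def2-SVP in the gas phase moves the barrier, counted from the separated molecules, by 0.1 kcal/mol, which counts as about the same. With the thermal terms of the enthalpy, going from electronic energy to enthalpy at B3LYP-D3(BJ)/def2-SVP in the gas phase moves the barrier, counted from the separated molecules, by 0.4 kcal/mol, which counts as about the same. The free energy is another matter, and the calculation puts it at a 21.7 kcal/mol barrier in free energy (harmonic, 1 atm) above the separated molecules at ωB97M-V/def2-TZVP//B3LYP-D3(BJ)/def2-SVP in the gas phase. Treating the soft vibrations differently, we have a 21.8 kcal/mol barrier in free energy (low modes after Grimme, 1 atm) above the separated molecules at ωB97M-V/def2-TZVP//B3LYP-D3(BJ)/def2-SVP in the gas phase. The standard state of a free energy for dissolved species is a fixed reference concentration of one mole per litre for every species, in place of a reference pressure. Referred to that state, we write a 19.8 kcal/mol barrier in free energy (harmonic, 1 M) above the separated molecules at ωB97M-V/def2-TZVP//B3LYP-D3(BJ)/def2-SVP in the gas phase.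

Finally we keep the geometries and change the level: on the geometries optimised at B3LYP-D3(BJ)/def2-SVP, the saddle point's and those of the minima on both sides, the barrier in electronic energy above the separated molecules in the gas phase comes to 4.8 kcal/mol at B3LYP-D3(BJ)/def2-SVP, 8.6 kcal/mol at M06-2X/6-31G(d), 5.8 kcal/mol at PBE0-D3(BJ)/def2-SVP, 12.3 kcal/mol at ωB97X-D/def2-TZVP and 9.6 kcal/mol at ωB97M-V/def2-TZVP. Against the geometry's own level, going from B3LYP-D3(BJ)/def2-SVP to PBE0-D3(BJ)/def2-SVP//B3LYP-D3(BJ)/def2-SVP, in electronic energy in the gas phase, moves the barrier, counted from the separated molecules, by 1.0 kcal/mol, which counts as about the same. Then, going from B3LYP-D3(BJ)/def2-SVP to M06-2X/6-31G(d)//B3LYP-D3(BJ)/def2-SVP, in electronic energy in the gas phase, raises the barrier, counted from the separated molecules, by 3.8 kcal/mol. And at the end of the row, going from B3LYP-D3(BJ)/def2-SVP to ωB97X-D/def2-TZVP//B3LYP-D3(BJ)/def2-SVP, in electronic energy in the gas phase, raises the barrier, counted from the separated molecules, by 7.5 kcal/mol.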